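We begin with what the forecaster could see: the structures, the bonds that change, the level, the medium and the question asked. It could see no number from the calculation, so let us put on the board only what it had. On the left and right of the arrow we write `C[C:2](C)=[C:5]=O.C[C:6]#[C:4]c1ccco1>>C[C:2]1(C)[C:5](=O)[C:4](c2ccco2)=[C:6]1C`.

As drawn, from left to right, this step is a [2+2] cycloaddition of a ketene with an alkyne to a cyclobutenone.

Partner A is `C[C:2](C)=[C:5]=O`, which bears C2 and C5, and partner B is `C[C:6]#[C:4]c1ccco1`, which bears C4 and C6.

Let us read the drawing slowly. C5 carries the oxygen and is double bonded to C2, and C2 holds two methyl groups. C4 holds the furan ring, C6 holds a methyl group, and the two are joined by the triple bond. Two bonds form, C2-C6 and C5-C4, and C2-C5 drops to a single bond. In the product, C4 and C6 share the ring double bond. The product carries a four-membered ring.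

Now we follow the forecaster's thinking. The forecaster reasoned that the alkyne would attack the central ketene carbon C5 first. It argued that the cumulated carbonyl would leave C5 electron-poor. The forecaster expected C2 to trail behind because its two methyl groups would donate electron density and hinder the approach. It thought that the furyl group on C4 would raise the nucleophilicity of the alkyne, and it reasoned that C5-C4 should be a short contact at the saddle point. The forecaster pictured C2-C6 as a long contact. With one bond on its way and the other scarcely begun, the transition state should be central, neither early nor late. The forecaster thought that bringing the methyl groups and the furyl ring close together would cost energy, and that the donor furyl group would moderate the cost.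

We now clear the other side of the board and go to the calculation, starting with distances at the saddle point. The optimised structure has C5-C4 measuring 1.74 Å at the transition state.

The forecast of 2.05 Å for C5-C4 came out 0.31 Å too long.

The other contact shows C2-C6 measuring 2.80 Å.

The forecast of 2.75 Å for C2-C6 came out 0.05 Å too short, which counts as a hit.

For scale, the closed ring has C5-C4 measuring 1.49 Å at the product end of the path and C2-C6 measuring 1.54 Å.

Distance alone is a poor ruler, so we take a second one. The bond orders are of Wiberg's kind, in the IAO basis and the charges are IAO charges, at B3LYP-D3(BJ)/def2-SVP. With that ruler we ask how far each bond has come. C5-C4 has made 54% of its change in bond order at the transition state, with a bond order of 0.55 for C5-C4. C2-C6 has made 15% of its change in bond order, with a bond order of 0.15 for C2-C6. Of the two bonds already present in the partners, the saddle point has a bond order of 1.47 for C2-C5 and a bond order of 2.13 for C4-C6. The two forming bonds have made 35% of their change in bond order on average.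

The blind forecast that the transition state would be central does not hold: the saddle point is early.

Between the two molecules, partner A has taken up 0.24 e of charge at the transition state.

Now we come to what it costs to reach this point. Unless something else is named, an energy here is a free energy (low modes after Grimme, 1 M) at ωB97M-V/def2-TZVP on geometries from B3LYP-D3(BJ)/def2-SVP in the gas phase, and a barrier is counted from the complex of the two partners. Among the frontier orbitals, the gap from the HOMO of partner B to the LUMO of partner A at B3LYP-D3(BJ)/def2-SVP, 5.0 eV, is smaller than the gap from the HOMO of partner A to the LUMO of partner B at B3LYP-D3(BJ)/def2-SVP, 5.3 eV. We can also split the climb into the work of bending each partner and the attraction between them. The 28.5 kcal/mol of electronic energy to distort partner A, the 7.9 kcal/mol of electronic energy to distort partner B and the electronic interaction energy of -17.3 kcal/mol between them add up to the barrier of 19.1 kcal/mol in electronic energy above the separated molecules at B3LYP-D3(BJ)/def2-SVP in the gas phase.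

The far end of the path stands at a reaction energy of -38.1 kcal/mol in free energy (low modes after Grimme, 1 M) between the minima at the two ends of the path at ωB97M-V/def2-TZVP//B3LYP-D3(BJ)/def2-SVP in the gas phase.

For the climb to the saddle point, the calculation gives a barrier in free energy (low modes after Grimme, 1 M) above the complex of the two partners at ωB97M-V/def2-TZVP//B3LYP-D3(BJ)/def2-SVP in the gas phase that comes to 30.6 kcal/mol.

The blind forecast of 30.0 kcal/mol for the barrier in free energy (low modes after Grimme, 1 M) above the complex of the two partners at ωB97M-V/def2-TZVP//B3LYP-D3(BJ)/def2-SVP in the gas phase came out 0.6 kcal/mol too low, which counts as a hit.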